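`N/[CH:9]=[C:7](\N)C[O:8][CH:2]=O`

Here are the bonds to make and break, on the labelled atoms C2, C7, O8 and C9: `N/[CH:9]=[C:7](\N)C[O:8][CH:2]=O>>N[C@@H:9]([CH:2]=O)[C@@:7]1(N)C[O:8]1`. What changes in this step is this: a carbon-carbon bond forms, a carbon-oxygen bond forms, a carbon-oxygen bond breaks and a carbon-carbon double bond becomes a single bond; the class of this step holds steps that start from one molecule, taken from a public data set and computed anew, that share one pattern of such changes with it. Of a structure only the changing bonds, and which of them have an atom in common, decide on membership; 10 non-hydrogen atoms is the largest member's size.

The starting molecule is a formate ester of an allylic alcohol. Its carbon-carbon double bond runs between C9 and C7, and each of those two carbons carries an amino group. C9 also carries one hydrogen. C7 also carries a methylene carbon, and that methylene carbon is joined to the ester oxygen O8. O8 is bonded in turn to the formyl carbon C2, which has its own hydrogen and its carbonyl oxygen. In this step C2-O8 breaks. C2-C9 forms, and C7-O8 forms. C7-C9 drops to a single bond. At the saddle point the reacting atoms C2, C9, C7 and O8 make a ring of four atoms. What is new in the product is an epoxide, a three-membered ring of C7, O8 and the methylene carbon, with the amino group on ring carbon C7. C9 now bears an aldehyde group through C2, along with its amino group and its hydrogen.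

One level throughout, B3LYP-D3(BJ)/def2-SVP, gas phase, geometries and harmonic frequencies included; in this class one molecule passes through the saddle point; each barrier is taken from the minimum at the reactant end of the path. At absolute zero the vibrations still hold energy, the zero-point energy; its change up to the saddle point corrects the electronic barrier. In electronic energy the barrier is 48.5 kcal/mol, with zero-point energy 47.4 kcal/mol: this step's correction comes to -1.1 kcal/mol. Counted over 120 of the class's steps, the correction has a median of -2.5 kcal/mol; the middle four fifths reach from -3.4 kcal/mol to -1.7 kcal/mol; the step told here lies over that range. An estimate for a further step of the class: its electronic barrier with 2.5 kcal/mol taken off, give or take 0.9 kcal/mol; at least four counted steps in five bear that out. Checked on this step itself: 46.0 kcal/mol from the rule, 47.4 kcal/mol from the calculation, a distance of 1.4 kcal/mol, outside the margin.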